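In `C[CH:8](C)[C:7](=O)/[C:5](N)=[CH:2]/N>>C[CH:8](C)[C:5]1(N)[C:7](=O)[CH:2]1N`, C8 is the central carbon of an isopropyl group and is bonded to the carbonyl carbon C7. C7 sits on C5, which bears an amino group and is double-bonded to C2, and C2 bears another amino group and one hydrogen. In the drawn product C8 stands on C5 beside the amino group, and C5, C7 and C2 make up a ring of three carbons that keeps the carbonyl group at C7. So C8-C7 breaks, C8-C5 forms as a new bond, C7-C2 forms as a new bond, and C5-C2 drops to a single bond, all in the same step. At the saddle point the reacting atoms C8, C7, C5 and C2 form a ring of four atoms. The saddle point and the minima on both sides were optimised at B3LYP-D3(BJ)/def2-SVP, and every other level here is a single point on those structures. How high is the barrier to this rearrangement at each level? How far does the number differ from one level to the next?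

Energies are given in electronic energy at B3LYP-D3(BJ)/def2-SVP in the gas phase, unless something else is named, and a barrier is counted from the minimum at the reactant end of the path. The shifts come ahead of the barriers themselves. For this saddle point, at B3LYP-D3(BJ)/def2-SVP, in electronic energy, the D3(BJ) dispersion term moves the barrier, counted from the minimum at the reactant end of the path, by 0.1 kcal/mol, which counts as about the same. For the same saddle point, set against B3LYP-D3(BJ)/def2-SVP, M06-2X/def2-TZVP//B3LYP-D3(BJ)/def2-SVP lowers the barrier, counted from the minimum at the reactant end of the path, by 3.2 kcal/mol, both in electronic energy in the gas phase.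

The barriers themselves come in the same order of levels. For this rearrangement, keeping the structures of the saddle point and of the minima on both sides as B3LYP-D3(BJ)/def2-SVP gave them, the barrier in electronic energy above the minimum at the reactant end of the path in the gas phase is 90.4 kcal/mol at B3LYP-D3(BJ)/def2-SVP, 90.3 kcal/mol at B3LYP/def2-SVP and 87.2 kcal/mol at M06-2X/def2-TZVP.

The two ends of the path remain to be compared, the open-chain ketone `CC(C)C(=O)/C(N)=C/N` and the ring `CC(C)C1(N)C(=O)C1N`. This pair of minima comes with a 42.0 kcal/mol reaction energy in electronic energy between the minima at the two ends of the path at B3LYP-D3(BJ)/def2-SVP in the gas phase. Next in the same order of levels stands a 42.1 kcal/mol reaction energy in electronic energy between the minima at the two ends of the path at B3LYP/def2-SVP//B3LYP-D3(BJ)/def2-SVP in the gas phase. The remaining level gives a 38.9 kcal/mol reaction energy in electronic energy between the minima at the two ends of the path at M06-2X/def2-TZVP//B3LYP-D3(BJ)/def2-SVP in the gas phase.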